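The ring on the left of `CC[C:5]1=[CH:8][CH2:2][S:7](=O)(=O)[C@@H:9]1C>>CC/[C:5]([CH:8]=[CH2:2])=[CH:9]\C.O=[S:7]=O` has five atoms: C5, C8, C2, S7 and C9. An ethyl group sits on C5 and a methyl group on C9, the two carbons joined to each other. C8 carries one hydrogen, C2 is a bare methylene end, and S7 carries two oxygens.

Which bonds must change? C2-S7 and C9-S7 break. C2-C8 and C5-C9 each rise to a double bond, and C8-C5 drops to a single bond. On the right the ring is gone: the four ring carbons stand in an open chain, and S7 leaves with both oxygens. As drawn, from left to right, this step is a cheletropic loss of sulfur dioxide from a 3-sulfolene to a diene.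

What should the substituents do to the barrier? The methyl group on C9 would weaken the C9-S7 bond slightly, and that should nudge the barrier down.

And the balance of the two sides? The forecaster expected the reaction to run downhill in electronic energy. It reasoned that the new carbon-carbon pi bond and the gain of conjugation would outweigh the two lost carbon-sulfur bonds.

How high is the climb? Energies are given in electronic energy at ωB97M-V/def2-TZVP//B3LYP-D3(BJ)/def2-SVP in the gas phase, unless something else is named, and a barrier is counted from the reactant at its lowest located minimum. The calculation finds a barrier in electronic energy above the reactant at its lowest located minimum at ωB97M-V/def2-TZVP//B3LYP-D3(BJ)/def2-SVP in the gas phase that comes to 33.8 kcal/mol. On this point, the blind forecast of 33.0 kcal/mol for the barrier in electronic energy above the reactant at its lowest located minimum at ωB97M-V/def2-TZVP//B3LYP-D3(BJ)/def2-SVP in the gas phase lies 0.8 kcal/mol under the calculated value and counts as a hit.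

Is that the only possible start? A barrier can also begin at the minimum that lies at the reactant end of the path, a starting point of its own. There the calculation has a barrier in electronic energy above the minimum at the reactant end of the path at ωB97M-V/def2-TZVP//B3LYP-D3(BJ)/def2-SVP in the gas phase that comes to 32.5 kcal/mol.

What do other levels make of the same saddle point? On the geometries optimised at B3LYP-D3(BJ)/def2-SVP, the saddle point's and those of the minima on both sides, the barrier in electronic energy above the reactant at its lowest located minimum in the gas phase comes to 19.6 kcal/mol at B3LYP-D3(BJ)/def2-SVP, 30.1 kcal/mol at M06-2X/6-31G(d), 31.6 kcal/mol at M06-2X/def2-TZVP, 29.4 kcal/mol at ωB97X-D/6-311+G(d,p) and 33.8 kcal/mol at ωB97M-V/def2-TZVP. The geometries come from the first of these levels, and that level is the reference for three comparisons. Against that reference, in electronic energy in the gas phase, the change from B3LYP-D3(BJ)/def2-SVP to M06-2X/6-31G(d)//B3LYP-D3(BJ)/def2-SVP raises the barrier, counted from the reactant at its lowest located minimum, by 10.5 kcal/mol. Then, in electronic energy in the gas phase, the change from B3LYP-D3(BJ)/def2-SVP to M06-2X/def2-TZVP//B3LYP-D3(BJ)/def2-SVP raises the barrier, counted from the reactant at its lowest located minimum, by 12.1 kcal/mol. For the last of the three, in electronic energy in the gas phase, the change from B3LYP-D3(BJ)/def2-SVP to ωB97X-D/6-311+G(d,p)//B3LYP-D3(BJ)/def2-SVP raises the barrier, counted from the reactant at its lowest located minimum, by 9.8 kcal/mol.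

Where does the step lead? The path closes with a reaction energy of 14.4 kcal/mol in electronic energy between the minima at the two ends of the path at ωB97M-V/def2-TZVP//B3LYP-D3(BJ)/def2-SVP in the gas phase. Beside it stands a reaction energy of 0.9 kcal/mol in electronic energy between the minima at the two ends of the path at B3LYP-D3(BJ)/def2-SVP in the gas phase. The third figure is a reaction energy of 19.8 kcal/mol in electronic energy between the separate, relaxed molecules of the two sides at ωB97M-V/def2-TZVP//B3LYP-D3(BJ)/def2-SVP in the gas phase. The blind forecast of -8.0 kcal/mol for the reaction energy in electronic energy between the separate, relaxed molecules of the two sides at ωB97M-V/def2-TZVP//B3LYP-D3(BJ)/def2-SVP in the gas phase lies 27.8 kcal/mol under the calculated value.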